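The ring of atoms in which the bonds change is found in this reaction: `[H]/N=[C:6](/CC[C:3](N)=[O:7])[C:1](C)=O>>[H]/N=[C:6]1/CC[C:3]1(N)[O:7][C:1](C)=O`. A carbon-carbon bond forms, a carbon-oxygen bond forms, a carbon-carbon bond breaks and a carbon-oxygen double bond becomes a single bond: this step and the other members of its class, steps that start from one molecule, taken from two public data sets and computed anew, share this pattern of bonds. Membership goes by the changing bonds and by which of them share an atom, not by what else the molecule bears; the largest member has 10 non-hydrogen atoms.

At the saddle point the reacting atoms form a ring of four atoms, running from C1 to C6 to C3 to O7 and back to C1. The starting material is one open chain. C6 is an imine carbon: it has a double bond to a nitrogen that bears one hydrogen, and its two carbon neighbours are C1 and a methylene group. C1 is a ketone carbon, with a methyl group and a double bond to its own oxygen. From C6 the chain runs through two methylene groups to C3, the carbon of a primary amide, which bears an amino group and a double bond to O7.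

C3-C6 forms, joining the amide carbon to the imine carbon. C1-O7 forms, joining the ketone carbon to the amide oxygen. C1-C6 breaks, which detaches the acetyl unit from C6. C3-O7 drops to a single bond.

New in the product is a four-membered carbon ring made of C3, C6 and the two methylene groups. C3 is now a ring carbon bearing the amino group and O7. O7 links C3 to C1, which makes an acetate ester on C3. C6 is now a ring carbon whose only other bond is the double bond to the imine nitrogen.

In this class one molecule passes through the saddle point; level, geometries and harmonic frequencies: B3LYP-D3(BJ)/def2-SVP, gas phase; both barriers count from the minimum at the reactant end of the path. The zero-point energy is the vibrational energy left at absolute zero; the saddle point's share less the starting point's is added to the electronic barrier. With zero-point energy the barrier of this step reads 68.2 kcal/mol, in electronic energy 69.7 kcal/mol: they differ by the correction, -1.5 kcal/mol. Among 118 steps of this class the correction runs from -3.8 kcal/mol to -1.5 kcal/mol in four cases of five, with -2.3 kcal/mol as its median; the step told here lies at the upper end of that range. With only the electronic barrier of a further step in hand: take off 2.3 kcal/mol, keep 1.5 kcal/mol as margin; at least four of five counted steps lay inside. On this step the rule predicts 67.4 kcal/mol, the calculation finds 68.2 kcal/mol, 0.8 kcal/mol away, inside the margin.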